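`[N-:5]=[N+:2]=[O:6].C[C:4]#[C:8]c1cccc(F)c1`

Look at the drawing before anything else. One partner is `[N-:5]=[N+:2]=[O:6]`, with a terminal nitrogen N5, a central nitrogen N2 and an oxygen end O6. The other partner carries a triple bond between C4 and C8. In every member C4 bears a methyl group and C8 bears an aryl ring. The oxygen end meets the methyl-bearing C4, and the terminal nitrogen meets the aryl-bearing C8. Here is the member with fluorine, as drawn: `[N-:5]=[N+:2]=[O:6].C[C:4]#[C:8]c1cccc(F)c1>>C[c:4]1[o:6][n:2][n:5][c:8]1-c1cccc(F)c1`. Two bonds form, O6-C4 and N5-C8, and at the transition state the reacting atoms form a ring of five atoms: O6, N2, N5, C8 and C4. The product keeps that ring, in this member `C[c:4]1[o:6][n:2][n:5][c:8]1-c1cccc(F)c1`, with N2 bonded to both O6 and N5, and C4 bonded to C8.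

What differs is the group on the aryl ring. For my own bookkeeping, the attachment carbon is the ring carbon that holds C8. In `C[C:4]#[C:8]c1cccc(F)c1` a fluorine sits two ring bonds from the attachment carbon. In `C[C:4]#[C:8]c1cccc(OC)c1` a methoxy group has that same place. In `C[C:4]#[C:8]c1ccc(C#N)cc1` a cyano group sits straight across the ring, three ring bonds from the attachment carbon. In `C[C:4]#[C:8]c1ccccc1OC` a methoxy group sits on the ring carbon right next to the attachment carbon, one ring bond away. Grouping them as drawn: the 3-fluorophenyl and 3-methoxyphenyl members share a place on the ring and differ in the group. The 3-methoxyphenyl and 2-methoxyphenyl members share the group and differ in the place. The 4-cyanophenyl member shares neither with the others. The methyl group on C4 and the three-atom partner are identical throughout.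

What would the aryl group do to the barrier, going by the structures alone? The forecaster reasoned that the three-atom partner would be the electron-poor one and would draw on the triple bond. It reasoned that O6 would engage C4 while positive character would develop at C8 and spread into the aryl ring. A group feeding electrons into the ring at a place conjugated with C8 should then ease the barrier, and a withdrawing group conjugated with C8 should raise it. The forecaster judged that the methoxy group of the 2-methoxyphenyl member would stand in direct conjugation with C8 and give the lowest barrier. The forecaster expected that the 3-methoxyphenyl member would come second because its lone pair could not reach C8 and would donate only weakly. The forecaster argued that the 3-fluorophenyl member would come third because fluorine would be a stronger inductive acceptor in an equally useless place. The forecaster expected that the 4-cyanophenyl member would have the highest barrier because the cyano group would drain the triple bond and work against the positive character at C8.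

Time for energies. Unless the sentence names something else, read every energy as electronic energy at ωB97M-V/def2-TZVP on geometries from B3LYP-D3(BJ)/def2-SVP in the gas phase and every barrier as measured from the complex of the two partners.

The blind forecast that the barriers would rise in the order the 2-methoxyphenyl member, the 3-methoxyphenyl member, the 3-fluorophenyl member and the 4-cyanophenyl member does not hold: in rising order of the barrier in electronic energy above the complex of the two partners at ωB97M-V/def2-TZVP//B3LYP-D3(BJ)/def2-SVP in the gas phase: the 3-fluorophenyl member, 32.7 kcal/mol, and the 3-methoxyphenyl member, 33.1 kcal/mol, and the 4-cyanophenyl member, 33.1 kcal/mol, about the same; the 2-methoxyphenyl member, 34.2 kcal/mol. The four barriers span a range of 1.5 kcal/mol between the lowest and the highest value of the barrier in electronic energy above the complex of the two partners at ωB97M-V/def2-TZVP//B3LYP-D3(BJ)/def2-SVP in the gas phase in the series.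

Which other quantity moves from member to member? Take the reaction energy. In rising order of the reaction energy in electronic energy between the minima at the two ends of the path at ωB97M-V/def2-TZVP//B3LYP-D3(BJ)/def2-SVP in the gas phase: the 3-methoxyphenyl member, -43.0 kcal/mol, and the 3-fluorophenyl member, -42.9 kcal/mol, and the 4-cyanophenyl member, -42.0 kcal/mol, about the same; the 2-methoxyphenyl member, -40.2 kcal/mol.

Now the two new bonds. How far has each come at the transition state? By bond order is meant the Wiberg bond order in the IAO basis, by charge the IAO charge, at B3LYP-D3(BJ)/def2-SVP. The transition state is early in all four members. With the fluorine on the ring, O6-C4 stands at 22% of its change in bond order at the transition state of the 3-fluorophenyl member, and N5-C8 stands at 29% of its change in bond order. Next the cyano group: O6-C4 stands at 23% of its change in bond order at the transition state of the 4-cyanophenyl member, and N5-C8 stands at 29% of its change in bond order. With the methoxy group two ring bonds from the attachment carbon, O6-C4 stands at 22% of its change in bond order at the transition state of the 3-methoxyphenyl member, and N5-C8 stands at 29% of its change in bond order. Then the methoxy group on the neighbouring ring carbon: O6-C4 stands at 24% of its change in bond order at the transition state of the 2-methoxyphenyl member, and N5-C8 stands at 29% of its change in bond order. For that ring the calculation adds a fact of its own: N5-C8 and O6-C4 are about equally far along at the transition state of the 2-methoxyphenyl member.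

One quantity remains, the charges on the two carbons of the triple bond, taken ring by ring in the same sequence. With the fluorine on the ring, the two carbons show 0.03 e on C4 at the transition state of the 3-fluorophenyl member and -0.06 e on C8. The cyano group comes with 0.04 e on C4 at the transition state of the 4-cyanophenyl member and -0.07 e on C8. The methoxy group two ring bonds from the attachment carbon comes with 0.02 e on C4 at the transition state of the 3-methoxyphenyl member and -0.06 e on C8. The methoxy group on the neighbouring ring carbon comes with 0.03 e on C4 at the transition state of the 2-methoxyphenyl member and -0.05 e on C8. By these charges the forecaster's guess of positive character at C8 does not hold: C8 is slightly negative at the transition state of every member.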